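Bonds to make and break in `[H]/N=[C:4](\C)[C:8](=C)/[CH:2]=[CH:6]\[NH2:1]>>[H]/N=[CH:4]\C.[H]/[N:1]=[CH:6]/[CH:2]=[C:8]=C`: C4-H1 forms, N1-H1 and C4-C8 break. In this step, as in every member of its class, a carbon-hydrogen bond forms, a carbon-carbon bond breaks, a hydrogen-nitrogen bond breaks, a carbon-carbon single bond becomes a double bond, a carbon-nitrogen single bond becomes a double bond and a carbon-carbon double bond becomes a single bond; the members are steps that start from one molecule, all from a public data set and recomputed here. For the class it counts which bonds change and which of them share an atom, nothing else in the molecule; no member has more than 9 non-hydrogen atoms.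

The reactant is one open chain, with no ring as drawn. C4 carries a methyl group and a doubly bonded imine nitrogen that holds one hydrogen. Its third neighbour is C8, which bears a terminal methylene group and links on to C2. C2 and C6 share a double bond, each of them with one hydrogen, and C6 ends the chain in an amino group: its nitrogen is N1, and H1 is one of the two hydrogens there. The other three changes run along the chain from N1 to C8: N1-C6 rises to a double bond, C2-C6 drops to a single bond, and C8-C2 rises to a double bond. At the saddle point the reacting atoms form a ring of six atoms: N1, H1, C4, C8, C2 and C6. Two molecules come out. One is an imine in which C4 now bears the former H1 beside its methyl group. The other has a new imine unit at N1, which now holds one hydrogen, and an allene unit in which C2 and C8 lead to the methylene end.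

Gas phase, electronic energies, barriers from the minimum at the reactant end of the path; the geometries come from B3LYP-D3(BJ)/def2-SVP. 78.1 kcal/mol at B3LYP/def2-SVP, 77.4 kcal/mol at B3LYP-D3(BJ)/def2-SVP: this step's barrier moves by -0.7 kcal/mol between the two. Its class, 30 steps computed alike, has a median of -0.5 kcal/mol for that change, with eight of ten from -1.4 kcal/mol to 0.0 kcal/mol: this step lies inside that span. A small median move, -0.5 kcal/mol: the allowance is what to mind; for a next step of this class computed alike, add the class's median to its barrier at B3LYP/def2-SVP and allow 0.9 kcal/mol either way for the barrier at B3LYP-D3(BJ)/def2-SVP: of the steps counted, eight of ten or more bear that out. This step's own barriers, 78.1 kcal/mol at B3LYP/def2-SVP and 77.4 kcal/mol at B3LYP-D3(BJ)/def2-SVP, differ by 0.7 kcal/mol; adding the median gives 77.6 kcal/mol and leaves 0.2 kcal/mol: within the allowance. This step is itself among the 30 steps counted.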